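`C/[C:2](O)=[N:8]\[NH:3][CH:4]=O`

Look at the groups on the reacting atoms: C2 carries a methyl group and a hydroxyl group, N3 carries a hydrogen, and C4 is a formyl carbon, with its own hydrogen and its doubly bonded oxygen. Here is the whole step as drawn: `C/[C:2](O)=[N:8]\[NH:3][CH:4]=O>>C[C:2]1(O)[N:8]([CH:4]=O)[NH:3]1`. By its class are meant the steps of two public data sets, computed anew, that share its pattern of bonds formed, broken and changed in order between the same elements.

What is the reactant, then? You have an open chain, and the reacting atoms run along it as C2, N8, N3, C4. C2 and N8 share a double bond, N8 and N3 share a single bond, and N3 and C4 share a single bond. What does N8 carry? Nothing beyond its two neighbours in the chain: it has no hydrogen and no group of its own. The formyl group stands on N3, and in this drawing N3 has no bond to C2.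

Which bonds change? Four, all among these same four atoms. Two bonds form: N3-C2 and C4-N8. One bond breaks: N3-C4. And C2-N8 drops to a single bond. Now follow the formyl group: it changes nitrogen, from N3 to N8. Does any hydrogen change its atom? No, you can check each one against the drawing.

What is new in `C[C:2]1(O)[N:8]([CH:4]=O)[NH:3]1`? A three-membered ring of C2, N3 and N8. C2 now bears both ring nitrogens beside its methyl and hydroxyl groups, N3 bears its hydrogen, and N8 bears the formyl group.

The geometries come from B3LYP-D3(BJ)/def2-SVP; the barriers, electronic energies in the gas phase, count from the minimum at the reactant end of the path. Between M06-2X/def2-TZVP and ωB97M-V/def2-TZVP this step's barrier moves by +0.8 kcal/mol: from 67.0 kcal/mol to 67.8 kcal/mol. For that change the class's median is -0.8 kcal/mol over 101 steps computed alike; eight of ten lie between -1.9 kcal/mol and +0.4 kcal/mol; this step lies over the upper end of that span. In eight of ten or more of these steps the class's median, added to the barrier at M06-2X/def2-TZVP, gave the barrier at ωB97M-V/def2-TZVP to within 1.2 kcal/mol: on a next step of the class computed alike allow for that much. For this step the sum did not come within the allowance: 66.2 kcal/mol, 1.6 kcal/mol from its barrier at ωB97M-V/def2-TZVP; taken as it is, the barrier at M06-2X/def2-TZVP misses that at ωB97M-V/def2-TZVP by 0.8 kcal/mol; this step is itself among the 101 steps counted.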